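Start with what sits on the reacting atoms in `O=[c:5]1[o:3][n:6][c:4](-[c:1]2ccc(-c3c(F)c(F)c(F)c(F)c3F)s2)[o:7]1>>O=[C:5]=[O:3].Fc1c(F)c(F)c(-c2cc[c:1]([N:6]=[C:4]=[O:7])s2)c(F)c1F`. On C4 of the five-membered ring you find a thiophene, joined through C1, and that thiophene carries a pentafluorophenyl group on its other carbon beside sulfur. C4 has N6 and O7 as ring neighbours. O3 links N6 to C5, and C5 also bears the carbonyl oxygen outside the ring. Which bonds must change? C1-N6 forms, while C1-C4, N6-O3 and C5-O7 break. C4-O7 rises to a double bond, and so does O3-C5. Carbon dioxide takes C5 with its two oxygens, and N6, C4 and O7 end up as the isocyanate on C1.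

The step drawn here, read from left to right, is a loss of carbon dioxide from a dioxazolone to an isocyanate (the Lossen type).

What would you expect from the structures alone? The forecaster reasoned that the sulfur of the thiophene would help C1 slide over to N6. The pentafluorophenyl group should blunt that help slightly. Stretching N6-O3 and C1-C4 should still cost energy. The forecaster argued that strong carbon-oxygen double bonds would replace a weak nitrogen-oxygen single bond. The step should therefore release a great deal of energy.

Unless something else is named, an energy here is an electronic energy at ωB97M-V/def2-TZVP on geometries from B3LYP-D3(BJ)/def2-SVP in the gas phase and a barrier is counted from the reactant at its lowest located minimum. How high is the saddle point? The calculation gives a 44.1 kcal/mol barrier above the reactant at its lowest located minimum, in electronic energy at ωB97M-V/def2-TZVP//B3LYP-D3(BJ)/def2-SVP in the gas phase. The blind forecast of 34.0 kcal/mol for the barrier in electronic energy above the reactant at its lowest located minimum at ωB97M-V/def2-TZVP//B3LYP-D3(BJ)/def2-SVP in the gas phase was 10.1 kcal/mol too low.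

From where do you count? The path starts at a minimum of its own, and counting from that minimum you get a 43.3 kcal/mol barrier above the minimum at the reactant end of the path, in electronic energy at ωB97M-V/def2-TZVP//B3LYP-D3(BJ)/def2-SVP in the gas phase. That is the same saddle point with another zero.

What happens if you keep the geometries and change the level? On the geometries optimised at B3LYP-D3(BJ)/def2-SVP, the saddle point's and those of the minima on both sides, the barrier in electronic energy above the reactant at its lowest located minimum in the gas phase comes to 40.7 kcal/mol at B3LYP-D3(BJ)/def2-SVP, 36.8 kcal/mol at B3LYP-D3(BJ)/def2-TZVP, 48.9 kcal/mol at M06-2X/def2-TZVP and 44.1 kcal/mol at ωB97M-V/def2-TZVP. How far do the others sit from the geometry's own level? With B3LYP-D3(BJ)/def2-SVP as the reference, B3LYP-D3(BJ)/def2-TZVP//B3LYP-D3(BJ)/def2-SVP gives a barrier, counted from the reactant at its lowest located minimum, that is 3.9 kcal/mol lower, in electronic energy in the gas phase. In the other direction, with B3LYP-D3(BJ)/def2-SVP as the reference, M06-2X/def2-TZVP//B3LYP-D3(BJ)/def2-SVP gives a barrier, counted from the reactant at its lowest located minimum, that is 8.2 kcal/mol higher, in electronic energy in the gas phase.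

Where does the step lead? The path ends with a -39.8 kcal/mol reaction energy between the minima at the two ends of the path, in electronic energy at ωB97M-V/def2-TZVP//B3LYP-D3(BJ)/def2-SVP in the gas phase. The geometry's own level gives a -44.9 kcal/mol reaction energy between the minima at the two ends of the path, in electronic energy at B3LYP-D3(BJ)/def2-SVP in the gas phase. The separated products show a -36.5 kcal/mol reaction energy between the separate, relaxed molecules of the two sides, in electronic energy at ωB97M-V/def2-TZVP//B3LYP-D3(BJ)/def2-SVP in the gas phase. The blind forecast of -62.0 kcal/mol for the reaction energy in electronic energy between the separate, relaxed molecules of the two sides at ωB97M-V/def2-TZVP//B3LYP-D3(BJ)/def2-SVP in the gas phase was 25.5 kcal/mol too low.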